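Look at the groups on the reacting atoms in `N[C@@H:4]([OH:1])[O:6][CH:3]=O>>N[CH:4]=[O:6].O=[CH:3][OH:1]`. What sits on C4? Four different things: an amino group, the hydroxyl oxygen O1, the ester oxygen O6 and a hydrogen, and the drawing gives this carbon a defined configuration. And what sits on C3? A hydrogen, a doubly bonded oxygen and O6. C3 is the carbon of a formyl group, and the reactant is a formate ester whose single-bonded oxygen O6 links C3 to C4. Its class: steps of two public data sets, computed anew, in which bonds between the same elements form, break and change their order in the same pattern.

Now you can work through the step from the drawing. How do you get from one molecule to two? O1 starts on C4 and has to end on C3, and O6 starts between the two carbons and has to end on C4 alone. Which bonds does that touch? C3-O1 forms. C3-O6 breaks, and C4-O1 breaks. C4-O6 rises to a double bond. That makes one bond formed and two broken, all in the same step. O1 carries its hydrogen on both sides of the arrow, and the amino group stays on C4.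

What is new on the right? C4 now bears O6 as a carbonyl oxygen, in formamide, `N[CH:4]=[O:6]`. C3 now bears O1 as a hydroxyl group, in formic acid, `O=[CH:3][OH:1]`. C4 has lost its defined configuration. And the saddle point between the two sides? There the reacting atoms C3, O1, C4 and O6 form a ring of four atoms.

Electronic energies in the gas phase, barriers from the minimum at the reactant end of the path; both levels on geometries from B3LYP-D3(BJ)/def2-SVP. This step's barrier reads 42.1 kcal/mol at M06-2X/def2-TZVP and 39.4 kcal/mol at ωB97M-V/def2-TZVP, a move by -2.7 kcal/mol. The 112 steps of its class computed alike show -3.6 kcal/mol in the median for that change, eight of ten between -5.0 kcal/mol and -2.8 kcal/mol: this step lies over the upper end of that span. What to allow for on a next step of this class computed alike: 1.4 kcal/mol around the barrier at M06-2X/def2-TZVP with the class's median added, as in eight of ten or more of these steps. For this step the sum is 38.5 kcal/mol and the barrier at ωB97M-V/def2-TZVP 39.4 kcal/mol: 0.9 kcal/mol apart, within the allowance; the allowance is the longer of the span's two sides, so a step beyond the span's nearer end can still lie within the allowance; with nothing added the two barriers lie 2.7 kcal/mol apart; this step is one of the 112 steps counted.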